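Student: Which bonds are made and which are broken in `C[c:7]1nc[cH:1][n:4][n:5]1.[CH:9]#[CH:8]>>C[c:7]1nc[cH:1][cH:8][cH:9]1.[N:4]#[N:5]`?

Tutor: C7-C9 and C1-C8 are the two new bonds, and C7-N5 and N4-C1 are the two that are gone. As drawn, from left to right, this step is a Diels-Alder reaction of a triazine or pyridazine with an alkyne in which dinitrogen leaves in the same kinetic step. From the saddle point the path followed at this level leads down to the aromatic ring and dinitrogen and passes the bicyclic adduct's geometry without stopping at a minimum. On the left stand a methyl triazine, `C[c:7]1nc[cH:1][n:4][n:5]1`, and ethyne, `[CH:9]#[CH:8]`. The triazine is a six-membered ring of three nitrogen atoms and three carbon atoms. Its reacting carbons are C7, which carries the methyl group and, beside N5, a second ring nitrogen, and C1, which carries one hydrogen and a ring carbon. N4 and N5 are neighbours in the ring and carry no hydrogen. C8 and C9 carry one hydrogen each and are joined by a triple bond. On the right stand a methylpyridine, `C[c:7]1[cH:9][cH:8][cH:1]cn1`, and dinitrogen, `[N:4]#[N:5]`. In the methylpyridine, C9 and C8 lie between C7 and C1, and the ring nitrogen is the one bonded to C7. N4 and N5 are bonded to each other alone, by a triple bond.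

Both levels are run on one set of geometries, from B3LYP-D3(BJ)/def2-SVP; the energies are electronic, in the gas phase; reaction energies are differences between the separate, relaxed molecules of the two sides. At M06-2X/def2-TZVP this step's reaction energy is -100.7 kcal/mol; at ωB97M-V/def2-TZVP it is -101.3 kcal/mol, a shift of -0.6 kcal/mol. Within the class, over 156 counted steps, the median shift is -1.3 kcal/mol and eight of ten fall between -2.0 kcal/mol and -0.8 kcal/mol; this step, one of those counted, lies over that span. On a further step of the class, the estimate of the reaction energy at ωB97M-V/def2-TZVP is the value at M06-2X/def2-TZVP less 1.3 kcal/mol; the margin is 0.7 kcal/mol (how far the span above reaches from its median); that margin is on the change of level alone. On this step: -100.7 kcal/mol less 1.3 kcal/mol gives -102.0 kcal/mol; the calculation at ωB97M-V/def2-TZVP has -101.3 kcal/mol, 0.7 kcal/mol away, inside the margin; since the margin is the span's longer side, a step beyond the end nearer the median can still lie inside it.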